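Let us put the step on the board: `C1C[N+:3]([O-:2])=[CH:4]C1.C[C:8](C)=[CH:1]C(F)(F)F>>C[C:8]1(C)[O:2][N:3]2CCC[C@H:4]2[C@@H:1]1C(F)(F)F`. C8 carries two methyl groups. C1 carries one hydrogen and the trifluoromethyl group, and C1 and C8 are the two ends of the alkene. On the other partner, O2 is attached to N3, and N3 is joined to C4 by a double bond inside a ring of five atoms. N3 bears the positive formal charge and O2 the negative one. Two bonds form: C4-C1 and O2-C8. C4-N3 drops to a single bond, and C1-C8 drops to a single bond. A new ring of five atoms closes through O2, N3, C4, C1 and C8, and the transition state we follow is the exo one.

The step drawn here, read from left to right, is a 1,3-dipolar cycloaddition of a nitrone to an alkene.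

From the structures one would expect these substituents to raise the barrier. The forecaster reasoned that a quaternary centre forming at C8 should make the approach harder. The forecaster thought that the trifluoromethyl group on C1 would lower the frontier orbitals of the alkene somewhat, and it judged that this help would be outweighed. The forecaster reasoned that turning two pi bonds into two sigma bonds should release a great deal of energy. It reasoned that the fused bicyclic product with its quaternary centre would trim that gain.

Now we fix our convention: energies are given in electronic energy at ωB97M-V/def2-TZVP//B3LYP-D3(BJ)/def2-SVP in the gas phase and a barrier is counted from the separated molecules, unless something else is named. In the calculation, the climb to the exo saddle point comes to a barrier of 8.8 kcal/mol at ωB97M-V/def2-TZVP//B3LYP-D3(BJ)/def2-SVP in the gas phase, in electronic energy, above the separated molecules. The blind forecast of 17.0 kcal/mol for the barrier in electronic energy above the separated molecules at ωB97M-V/def2-TZVP//B3LYP-D3(BJ)/def2-SVP in the gas phase lies 8.2 kcal/mol over the calculated value.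

Where do we put the zero? The two partners also form a complex at the reactant end of the path. That minimum is a starting point of its own, and in the calculation it carries a barrier of 17.4 kcal/mol at ωB97M-V/def2-TZVP//B3LYP-D3(BJ)/def2-SVP in the gas phase, in electronic energy, above the complex of the two partners. Counted from the complex of the two partners the barrier in electronic energy at B3LYP-D3(BJ)/def2-SVP in the gas phase is 12.3 kcal/mol higher than counted from the separated molecules. One caution: in a basis of this size each partner borrows the other's basis functions once the two are close, which lowers the complex and the transition state by a few kcal/mol against the separated molecules (basis-set superposition).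

We turn to the method now, with the zero back at the separated molecules. Keeping the structures of the saddle point and of the minima on both sides as B3LYP-D3(BJ)/def2-SVP gave them, the barrier in electronic energy above the separated molecules in the gas phase is 3.0 kcal/mol at B3LYP-D3(BJ)/def2-SVP, 13.2 kcal/mol at B3LYP/6-31G(d), 10.5 kcal/mol at B3LYP-D3(BJ)/def2-TZVP, 7.6 kcal/mol at M06-2X/6-311+G(d,p) and 8.8 kcal/mol at ωB97M-V/def2-TZVP. Each entry can be read against the method that supplied the geometries. Going from B3LYP-D3(BJ)/def2-SVP to B3LYP/6-31G(d)//B3LYP-D3(BJ)/def2-SVP, in electronic energy in the gas phase, raises the barrier, counted from the separated molecules, by 10.2 kcal/mol. In the same way, going from B3LYP-D3(BJ)/def2-SVP to B3LYP-D3(BJ)/def2-TZVP//B3LYP-D3(BJ)/def2-SVP, in electronic energy in the gas phase, raises the barrier, counted from the separated molecules, by 7.5 kcal/mol. Finally, going from B3LYP-D3(BJ)/def2-SVP to M06-2X/6-311+G(d,p)//B3LYP-D3(BJ)/def2-SVP, in electronic energy in the gas phase, raises the barrier, counted from the separated molecules, by 4.6 kcal/mol.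

Where does the step lead? The calculation gives a reaction energy of -19.0 kcal/mol at B3LYP-D3(BJ)/def2-SVP in the gas phase, in electronic energy, between the minima at the two ends of the path. The path ends with a reaction energy of -26.6 kcal/mol at ωB97M-V/def2-TZVP//B3LYP-D3(BJ)/def2-SVP in the gas phase, in electronic energy, between the minima at the two ends of the path. The two sides show a reaction energy of -36.8 kcal/mol at ωB97M-V/def2-TZVP//B3LYP-D3(BJ)/def2-SVP in the gas phase, in electronic energy, between the separate, relaxed molecules of the two sides. The blind forecast of -23.0 kcal/mol for the reaction energy in electronic energy between the separate, relaxed molecules of the two sides at ωB97M-V/def2-TZVP//B3LYP-D3(BJ)/def2-SVP in the gas phase lies 13.8 kcal/mol over the calculated value.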